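`COc1cccc([C:6](=[O:4])[CH:8]=[C:7]=[O:5])c1.CO[C:1]#[CH:9]`

Reading the drawing outward from the reacting atoms, a methoxy group sits on C1 of the alkyne and a hydrogen sits on its other end, C9, while a phenyl ring that carries a methoxy group of its own sits on C6 of the ketene partner: `COc1cccc([C:6](=[O:4])[CH:8]=[C:7]=[O:5])c1.CO[C:1]#[CH:9]>>COc1cccc(-[c:6]2[o:4][c:1](OC)[cH:9][c:7](=[O:5])[cH:8]2)c1`. As drawn, from left to right, this step is a [4+2] cycloaddition of an alpha-oxoketene with an alkyne to a 4H-pyran-4-one.

The ketene partner, `COc1cccc([C:6](=[O:4])[CH:8]=[C:7]=[O:5])c1`, has a three-carbon chain on its phenyl ring. C6 is a ketone carbon, double-bonded to O4 and singly bonded to the ring. Next to it stands C8, which carries one hydrogen. C7 is the ketene carbon, double-bonded to both C8 and O5. The methoxy group on the phenyl ring stands meta to the ring carbon that bears C6, and it is attached to none of the reacting atoms. The four-atom stretch O4, C6, C8, C7 is the part that takes up the alkyne, and O4 and C7 are its two ends.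

The alkyne, `[CH:9]#[C:1]OC`, is methoxyacetylene, a terminal alkyne. Its two carbons differ in what they bear: C1 has the methoxy oxygen and C9 has the hydrogen.

Two bonds form. O4-C1 is a new bond, joining the ketone oxygen to the methoxy-bearing carbon, and C7-C9 is a new bond, joining the ketene carbon to the hydrogen-bearing carbon. In the same step O4-C6 drops to a single bond, C6-C8 rises to a double bond, C8-C7 drops to a single bond, and the triple bond C1-C9 becomes a double bond.

The product, `COc1cccc(-[c:6]2[cH:8][c:7](=[O:5])[cH:9][c:1](OC)[o:4]2)c1`, has a new six-membered ring with O4 as its ring oxygen, the methoxy group on C1, the aryl group on C6, and O5 as a carbonyl oxygen on C7.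

Geometries from B3LYP-D3(BJ)/def2-SVP; on them electronic energies in the gas phase, barriers from the separated molecules. +6.9 kcal/mol: by so much this step's barrier moves from B3LYP-D3(BJ)/def2-SVP, 3.4 kcal/mol, to ωB97M-V/def2-TZVP, 10.3 kcal/mol. For that change the class's median is +7.3 kcal/mol over 47 steps computed alike; eight of ten lie between +6.1 kcal/mol and +8.3 kcal/mol; this step lies inside that span. A next step of this class computed alike: its barrier at B3LYP-D3(BJ)/def2-SVP plus the class's median, give or take 1.2 kcal/mol, is what to expect at ωB97M-V/def2-TZVP: it held in eight of ten or more of these steps. This step's own sum, 10.7 kcal/mol, misses its barrier at ωB97M-V/def2-TZVP by 0.4 kcal/mol: within the allowance.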